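The question is to follow the step below along its path and to state where its transition state lies and how high its barrier is.

One partner, `CO[C:1](=O)[CH-:6]S(C)(=O)=O`, carries the formal negative charge on C6. C6 bears one hydrogen, a methylsulfonyl group and the ester group, whose carbonyl carbon is C1; C1 also bears a methoxy group. The other partner, `CC[C:3](=[CH2:9])[CH:7]=[O:5]`, has a terminal methylene carbon, C9, joined by a double bond to C3. C3 bears an ethyl group and the formyl group, whose carbon is C7 and whose oxygen is O5.

The reaction as drawn is `CO[C:1](=O)[CH-:6]S(C)(=O)=O.CC[C:3](=[CH2:9])[CH:7]=[O:5]>>CC/[C:3]([CH2:9][C@H:6](S(C)(=O)=O)[C:1](=O)OC)=[CH:7]/[O-:5]`.

The step drawn here, read from left to right, is a conjugate addition to an unsaturated carbonyl compound.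

Reading the two sides of the arrow against each other, C6-C9 forms. C9-C3 drops to a single bond. C3-C7 rises to a double bond. C7-O5 drops to a single bond. On the left of the arrow the formal negative charge stands on C6, and on the right it stands on O5. On the right, C9 is a methylene group between C3 and C6, and C3 still bears the ethyl group. C6 keeps its hydrogen, the methylsulfonyl group and the ester group.

Now the path. What follows is electronic energy at B3LYP-D3(BJ)/ma-def2-SVP (with p functions on hydrogen) in a conductor-like polarizable continuum model of dimethyl sulfoxide wherever nothing else is named, with each barrier counted from the complex of the two partners; the geometries were optimised in that medium too; the bond orders are of Wiberg's kind, in the IAO basis. Along the path the bonds change in one stage.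

The atoms to look at on the climb are C6 and C9: at 23% of the stretch of the path in which the bonds change the electronic energy at B3LYP-D3(BJ)/ma-def2-SVP (with p functions on hydrogen) in a conductor-like polarizable continuum model of dimethyl sulfoxide is 4.7 kcal/mol above the complex of the two partners, with C6-C9 at 2.63 Å (bond order 0.11).

Where does the transition state lie? The transition state lies at 55% of the stretch of the path in which the bonds change.

How far has the bond change come at that saddle point? Judged by how far the bond change has come at the transition state, 37% (under 40% early, over 60% late), the transition state is early; the per cent of the stretch says where it lies on the way, which is another measure.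

How high is the saddle point? The climb comes out as a barrier of 6.8 kcal/mol in electronic energy above the complex of the two partners at B3LYP-D3(BJ)/ma-def2-SVP (with p functions on hydrogen) in a conductor-like polarizable continuum model of dimethyl sulfoxide, placed beside a barrier of 12.5 kcal/mol in electronic energy above the complex of the two partners at ωB97M-V/def2-TZVP//B3LYP-D3(BJ)/ma-def2-SVP (with p functions on hydrogen) in a conductor-like polarizable continuum model of dimethyl sulfoxide.

At what point of the path does the new bond reach the middle of its change? C6-C9 reaches half of its change at 64% of the stretch of the path in which the bonds change.

The bond to look at next is C6-C9 again: at 96% of the stretch of the path in which the bonds change the electronic energy at B3LYP-D3(BJ)/ma-def2-SVP (with p functions on hydrogen) in a conductor-like polarizable continuum model of dimethyl sulfoxide is 4.0 kcal/mol below the complex of the two partners, with C6-C9 at 1.64 Å (bond order 0.90). At 96% of that stretch the path is not yet at its end: the energy there lies 5.4 kcal/mol above the minimum at the product end of the path. The step has a -9.4 kcal/mol reaction energy in electronic energy between the minima at the two ends of the path at B3LYP-D3(BJ)/ma-def2-SVP (with p functions on hydrogen) in a conductor-like polarizable continuum model of dimethyl sulfoxide.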